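Which bonds have to be made and which broken in `C[C:8]1=[CH:4]CC[CH:6]=[CH:2]1.N#C[C:1]#[C:3]C#N>>C[C:8]1=[CH:2][C@@H:6]2CC[C@H:4]1[C:1](C#N)=[C:3]2C#N`?

As drawn, from left to right, this step is a Diels-Alder reaction with an alkyne as the dienophile.

Two bonds form, C4-C1 and C6-C3, and the drawing shows no bond that breaks outright. Take the left side one molecule at a time. The first is a six-membered carbon ring, a cyclohexadiene bearing a methyl group: C4-C8 and C2-C6 are its double bonds, C8-C2 is the single bond between them, and two methylene groups link C4 to C6. The methyl group stands on C8, while C2, C4 and C6 each carry one hydrogen. The second molecule is dicyanoacetylene: C1 and C3 share a triple bond, and each carries one cyano group. On the right side stands a single bicyclic molecule. C4 and C6 are its bridgeheads, joined by three bridges of two carbons each: C8-C2, C1-C3 and the two methylene groups. C4-C8 and C2-C6 each drop to a single bond, and C8-C2 rises to a double bond. C1-C3, triple on the left, is a double bond on the right. The new bond at C4 stands next to the methyl-bearing C8, and the new bond at C6 stands next to C2, which carries a hydrogen.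

Reaction energies are differences between the separate, relaxed molecules of the two sides; electronic energies in the gas phase are used throughout; the two levels differ in how the energy is computed, not in the structures: the geometries are those of B3LYP-D3(BJ)/def2-SVP. This step's reaction energy reads -57.6 kcal/mol at M06-2X/def2-TZVP and -62.3 kcal/mol at ωB97M-V/def2-TZVP: a shift of -4.7 kcal/mol. Over 121 counted steps of this class, the shift has a median of -4.1 kcal/mol, eight of ten from -5.1 kcal/mol to -3.3 kcal/mol; among those counted, this step lies inside that span. For a further step in this class, the estimate of the reaction energy at ωB97M-V/def2-TZVP is the value at M06-2X/def2-TZVP less 4.1 kcal/mol, allowing 1.0 kcal/mol (how far that span reaches from its median); what the margin covers is the shift's spread among the counted steps, not the error of either level. On this step: -57.6 kcal/mol less 4.1 kcal/mol gives -61.7 kcal/mol, where ωB97M-V/def2-TZVP gives -62.3 kcal/mol; the difference, 0.6 kcal/mol, is inside the margin.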